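The bonds to be made in `O[C@@H](CN[CH:3]=[O:7])[CH3:2]>>O[C@H]1CN[C@H:3]([OH:7])[CH2:2]1` are C2-C3 and O7-H2, and the bond to be broken is C2-H2. By its class are meant the steps of two public data sets, computed anew, that share its pattern of bonds formed, broken and changed in order between the same elements. The reactant is an open-chain formamide. Its nitrogen carries one hydrogen, the formyl group and a three-carbon chain. That chain starts with a methylene group on nitrogen, continues with a carbinol carbon bearing a hydroxyl group and one hydrogen, and ends in the methyl group whose carbon is C2. C2 therefore carries three hydrogens, H2 among them, and one carbon neighbour. C3 is the formyl carbon: it bears one hydrogen, the amide nitrogen and O7, to which it is double-bonded. O7 has no other neighbour. The hydroxyl group of the chain stands on the carbon next to C2, and neither of its atoms carries a label. Three atoms lie between C2 and C3 along the chain: the carbinol carbon, the methylene carbon and the nitrogen. The change is intramolecular, one molecule on each side, with no second reagent drawn. H2 passes from C2 to O7, C2 bonds to C3, and C3-O7 drops to a single bond. At the saddle point the reacting atoms C2, C3, O7 and H2 make up a ring of four atoms. The product holds a new five-membered ring, closed by C2-C3 and containing the nitrogen; C3 now bears the hydroxyl group O7-H2, one hydrogen, the ring nitrogen and C2, and C2 is a ring methylene. On geometries from B3LYP-D3(BJ)/def2-SVP throughout: electronic energies in the gas phase, with barriers from the minimum at the reactant end of the path. At B3LYP/def2-SVP this step's barrier is 87.2 kcal/mol, at B3LYP-D3(BJ)/def2-SVP 85.6 kcal/mol: a move by -1.6 kcal/mol. In its class, 95 steps computed alike, the same change comes to -0.5 kcal/mol in the median and to between -1.4 kcal/mol and 0.0 kcal/mol in eight of ten: this step lies under the lower end of that span. The class's median move, -0.5 kcal/mol, is small: what counts on a next step of this class computed alike is the allowance: the barrier at B3LYP/def2-SVP with the median added came within 0.9 kcal/mol of the barrier at B3LYP-D3(BJ)/def2-SVP in eight of ten or more of these steps. For this step the sum did not come within the allowance: 86.7 kcal/mol, 1.1 kcal/mol from its barrier at B3LYP-D3(BJ)/def2-SVP; without the median added the miss is 1.6 kcal/mol; this step is one of the 95 steps counted.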